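Start with what hangs on the reacting atoms. In `CC[C:5]#[N+:2][O-:1]` there is a linear-drawn chain of three atoms, C5, N2 and O1. C5 carries an ethyl group and has a triple bond to N2. N2 has a formal positive charge, and O1, at the end of the chain, has a formal negative charge. O1 has no other substituent, and the ethyl group is the molecule's one carbon substituent.

The partner is `O=C/[CH:6]=[CH:4]/Cl`, a chloro-substituted propenal drawn (E). C6 and C4 are the two carbons of its double bond, and each has one hydrogen. C6 carries the formyl group, C4 carries the chlorine. The aldehyde's carbon-oxygen double bond stands unchanged on both sides of the arrow, and the ethyl group does too.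

The whole change, with labels: `CC[C:5]#[N+:2][O-:1].O=C/[CH:6]=[CH:4]/Cl>>CC[C:5]1=[N:2][O:1][C@H:4](Cl)[C@H:6]1C=O`.

Two bonds form in this one step: C5-C6 forms, joining the ethyl-bearing carbon to the formyl-bearing carbon, and O1-C4 forms, joining the oxygen to the chlorine-bearing carbon. C5-N2, a triple bond in the reactant, is a double bond in the product, and C6-C4 drops to a single bond. The formal charges on N2 and O1 are gone in the product as drawn.

The product is `CC[C:5]1=[N:2][O:1][C@H:4](Cl)[C@H:6]1C=O`, an isoxazoline. Its five-membered ring runs C5, N2, O1, C4, C6 and back to C5. Now for where the groups end up. The ethyl group stays on C5, the ring carbon double-bonded to N2. The chlorine stays on C4, which is bonded to the ring oxygen O1 and to C6. The formyl group stays on C6, which sits between C4 and C5. C4 and C6 each keep one hydrogen, and both are drawn as stereocentres in the product.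

40 reactions that we have computed ourselves make up a card of this reaction's class: each, as drawn, a 1,3-dipolar cycloaddition of a nitrile oxide to an alkene, each with a path that joins its two ends; all of them pair a nitrile oxide with an (E)-1,2-disubstituted alkene, come from parent structures in which the group on the nitrile oxide's carbon and the (E) group on the beta carbon of the enal are varied, and have 9 to 11 non-hydrogen atoms in all. A barrier counts from the separated molecules; all energies are electronic, at ωB97M-V/def2-TZVP//B3LYP-D3(BJ)/def2-SVP in the gas phase. Eight of ten barriers of the card lie between 8.7 kcal/mol and 16.8 kcal/mol; the median is 11.9 kcal/mol. As an estimate for a member left out, the median of the others has a mean absolute error of 2.6 kcal/mol; for 45% of the members it lies within two kcal/mol. Left out in its turn, this reaction is given 11.9 kcal/mol. The calculation gives a barrier of 10.3 kcal/mol. Among the card's barriers this one lies inside the span that holds eight of ten. At 1.6 kcal/mol too high, the estimate's miss is smaller than the card's mean error of 2.6 kcal/mol. At the saddle point, C5-C6 measures 2.07 Å to 2.26 Å in eight of ten of the card's reactions, 2.17 Å by the card's estimate and 2.17 Å in the calculation; O1-C4 measures 2.21 Å to 2.47 Å in eight of ten of the card's reactions, 2.35 Å by the card's estimate and 2.18 Å in the calculation. Judged by how far the bond changes have come, the transition state is early.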